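The reactant `N[C:1]1=[NH+:6][N-:8]C[CH2:5][O:2]1` is a six-membered ring. Read as drawn, C1 carries an exocyclic amino group and has two ring neighbours, the oxygen O2 and the protonated nitrogen N6, to which it is drawn with a double bond. N6 bears the formal positive charge and is bonded to N8, which bears the formal negative charge. N8 is joined to a methylene carbon, that carbon is joined to the methylene C5, and C5 is attached to O2, which closes the ring. The anionic nitrogen and the oxygen-bearing carbon are thus separated by a single methylene group.

The product `N[C:1](=[O:2])[NH:6][N:8]1C[CH2:5]1` holds a three-membered ring made of N8 and the two methylene carbons, and N8 remains attached to N6, which is now a neutral nitrogen with one hydrogen. C1 keeps its amino group and has become a carbonyl carbon. Comparing the two drawings, C5-N8 forms and C5-O2 breaks, so C5 exchanges oxygen for nitrogen as its partner. Alongside this, C1-O2 rises to a double bond and N6-C1 drops to a single bond. The formal charges of the reactant are absent from the product.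

The drawings leave several matters open. How high does the energy stand along the way? Where on the path does the transition state lie? How far has each of the two bonds at C5 come at that place, and does the exchange pass through one stage or through several?

Two conventions are needed to follow the path. For the energies, barriers are counted from the minimum at the reactant end of the path; unless something else is named they are given in electronic energy, in the gas phase, at B3LYP-D3(BJ)/def2-SVP. For the bonds, by bond order is meant the Wiberg bond order in the IAO basis.

At the reactant end, the things to look at are the distance between C5 and the anionic nitrogen and the state of the bond from C5 to oxygen. In the calculation, 1% into the stretch of the path in which the bonds change, the electronic energy at B3LYP-D3(BJ)/def2-SVP in the gas phase stands at 9.3 kcal/mol above the minimum at the reactant end of the path; C5-N8 is 2.40 Å long (bond order 0.06), C5-O2 is 1.54 Å long (0.84).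

The next thing to look at is the top of the profile and its place on the path. According to the computed path, the transition state lies at 41% of the stretch of the path in which the bonds change. At that place, 41% into the stretch of the path in which the bonds change, the electronic energy at B3LYP-D3(BJ)/def2-SVP in the gas phase stands at 30.1 kcal/mol above the minimum at the reactant end of the path; C5-N8 is 2.22 Å long (bond order 0.40), C5-O2 is 2.03 Å long (0.38). On the position, judged by how far the bond changes have come, the transition state is central. As for the two bonds at C5, at the transition state, C5-O2 is further along than C5-N8. Their midpoints can be located separately: C5-O2 reaches half of its change at 35% of the stretch of the path in which the bonds change, and C5-N8 reaches half of its change at 48% of that stretch. On the shape of the profile, the path has a single stage.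

The height of this saddle point is a 30.1 kcal/mol barrier in electronic energy above the minimum at the reactant end of the path at B3LYP-D3(BJ)/def2-SVP in the gas phase. A single-point evaluation on the same geometries yields a 30.3 kcal/mol barrier in electronic energy above the minimum at the reactant end of the path at ωB97M-V/def2-TZVP//B3LYP-D3(BJ)/def2-SVP in the gas phase.

What remains is the product end, where the small ring and the freed carbonyl oxygen are the features to inspect. There, 96% into the stretch of the path in which the bonds change, the electronic energy at B3LYP-D3(BJ)/def2-SVP in the gas phase stands at 3.3 kcal/mol below the minimum at the reactant end of the path; C5-N8 is 1.67 Å long (bond order 0.88), C5-O2 is 2.45 Å long (0.03).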